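`FC(F)(F)/[CH:6]=[CH:3]/[CH:5]=[CH2:8].O=C[C:1](Br)=[CH2:9]>>O=C[C@:1]1(Br)[CH2:8][CH:5]=[CH:3][C@@H:6](C(F)(F)F)[CH2:9]1`

`C/[CH:6]=[CH:3]/[CH:5]=[CH2:8].O=C[C:1](Br)=[CH2:9]>>C[C@H:6]1[CH:3]=[CH:5][CH2:8][C@:1](Br)(C=O)[CH2:9]1`

Each of the two reactions drawn here, read from left to right, is a Diels-Alder reaction.

A single group separates the two drawings: C6 of the diene bears a trifluoromethyl group in the trifluoromethyl member and a methyl group in the methyl member. Everything else in the two reactions is common to both. The diene is an open chain whose four reacting carbons run C8, C5, C3, C6, with C8 a methylene end and C6 the substituted end; its C3-C6 double bond is drawn trans. The other reactant, the same molecule in both members, is an aldehyde: C1 holds a bromine atom and a formyl group and is double-bonded to C9, a methylene end. Two bonds form in each reaction, C8-C1 and C6-C9. C8-C5, C3-C6 and C1-C9 each drop to a single bond, and C5-C3 rises to a double bond; no bond is drawn as breaking. The changed group therefore stands directly on a reacting atom, C6, which takes on the new bond to C9. Each product is a cyclohexene, a six-membered ring of C1, C8, C5, C3, C6 and C9, with its double bond at C5-C3. In that ring C1 bears the bromine atom and the formyl group, C6 bears the varied group, and both centres are drawn with a defined configuration.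

No structure is optimised anew for either level: the geometries are those of B3LYP-D3(BJ)/def2-SVP; gaps of 1.0 kcal/mol or less are left uncalled; electronic energy and the gas phase hold for every barrier here; the two barriers have one kind of zero: the separated molecules.

At B3LYP-D3(BJ)/def2-SVP one finds a barrier of 9.8 kcal/mol for the trifluoromethyl member and of 9.8 kcal/mol for the methyl member; no gap shows to the tenth: too close to call.

The barriers at B3LYP-D3(BJ)/def2-TZVP are 14.7 kcal/mol for the trifluoromethyl member and 13.4 kcal/mol for the methyl member; between the two lies a gap of 1.3 kcal/mol, the methyl member being the lower.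

The barriers move by +4.9 kcal/mol for the trifluoromethyl member and by +3.6 kcal/mol for the methyl member between B3LYP-D3(BJ)/def2-SVP and B3LYP-D3(BJ)/def2-TZVP; with its sign, as the methyl member's barrier less the trifluoromethyl member's, the gap reads 0.0 kcal/mol and then -1.3 kcal/mol: a move of 1.3 kcal/mol.

Among 3,505 counted pairs that 3,749 reactions of the class form, the same change of level moves a barrier by 4.1 kcal/mol in the median and a pair's gap by 0.3 kcal/mol, sizes without sign; eight of ten gaps move by 0.7 kcal/mol or less; where the gap is called at B3LYP-D3(BJ)/def2-SVP, in 2,051 pairs, the order holds at B3LYP-D3(BJ)/def2-TZVP in 1,809, turns in 2 and is too close to call in 240; the count holds this pair too.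

As for a further pair of this class, take the gap at B3LYP-D3(BJ)/def2-SVP as the estimate of the gap at B3LYP-D3(BJ)/def2-TZVP, usually to within 0.7 kcal/mol; a barrier by itself moves by 4.1 kcal/mol in the median, at least twice as far as a gap (0.3 kcal/mol); what is counted is how the change of level carries through a pair, not the error of either level.

This pair's gap moves by 1.3 kcal/mol, beyond the 0.7 kcal/mol that eight of ten keep; and an order that cannot be called at B3LYP-D3(BJ)/def2-SVP is called at B3LYP-D3(BJ)/def2-TZVP: the lower barrier is the methyl member's.

How often such an estimate holds was counted on some computed cases of the class; for further cases it may hold less often.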